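`Clc1ccc([C:7]#[N+:8][S-:5])cc1.CC(=O)O[CH:3]=[CH2:6]>>CC(=O)O[C@@H:3]1[C:7](c2ccc(Cl)cc2)=[N:8][S:5][CH2:6]1`

`Fc1ccccc1[C:7]#[N+:8][S-:5].CC(=O)O[CH:3]=[CH2:6]>>CC(=O)O[C@H:3]1[C:7](c2ccccc2F)=[N:8][S:5][CH2:6]1`

The two reactions drawn here belong to one class: read from left to right, each is a 1,3-dipolar cycloaddition of a nitrile sulfide to an alkene.

A single group separates the two reactions: the aryl ring on C7 is 4-chlorophenyl in the 4-chlorophenyl member and 2-fluorophenyl in the 2-fluorophenyl member. Chlorine stands on the ring carbon opposite the one bonded to C7, and fluorine on the ring carbon adjacent to it. Each nitrile sulfide has a three-atom unit, C7, N8 and S5, with a triple bond between C7 and N8, a positive formal charge on N8 and a negative formal charge on S5. The partner in both members is vinyl acetate, in which C3 carries the acetate oxygen and C6 is the methylene end of the double bond. Two bonds form, C7-C3 and S5-C6, and no bond is drawn as breaking. C7-N8 is drawn triple on the left of each reaction and double on the right, and C3-C6 drops to a single bond. The aryl group thus stands directly on C7, an atom that gains a bond. The product of each member is a neutral five-membered ring of three carbons, one nitrogen and one sulfur. In it, C7 keeps its aryl group, N8 stays bonded to S5, and C3 keeps the acetate oxygen.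

A gap is called only where it is larger than 1.0 kcal/mol; the numbers compared are electronic energies in the gas phase; one set of geometries, from B3LYP-D3(BJ)/def2-SVP, serves both levels; both members' barriers are counted from the separated molecules.

At B3LYP/def2-SVP the calculation gives 15.3 kcal/mol for the 4-chlorophenyl member and 17.3 kcal/mol for the 2-fluorophenyl member, a gap of 2.0 kcal/mol with the 4-chlorophenyl member as the lower.

The 4-chlorophenyl member's barrier stands at 5.7 kcal/mol and the 2-fluorophenyl member's at 5.8 kcal/mol at B3LYP-D3(BJ)/def2-SVP; at 0.1 kcal/mol apart the two are too close to call.

With the change of level the 4-chlorophenyl member's barrier moves by -9.6 kcal/mol and the 2-fluorophenyl member's by -11.5 kcal/mol; the gap, the 2-fluorophenyl member's barrier less the 4-chlorophenyl member's, goes from +2.0 kcal/mol to +0.1 kcal/mol: a move of 1.9 kcal/mol.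

With 522 pairs of 364 reactions of this class counted, a single barrier moves by a median of 9.3 kcal/mol, the gap of a pair by a median of 0.6 kcal/mol, signs left aside; eight of ten gaps stay within 1.8 kcal/mol; the order that is called at B3LYP/def2-SVP, in 317 pairs, stands at B3LYP-D3(BJ)/def2-SVP in 227, is turned round in 8 and is too close to call in 82; the count takes in this pair too.

Turning to a further pair of the class, carry the gap over from B3LYP/def2-SVP to B3LYP-D3(BJ)/def2-SVP unchanged and allow 1.8 kcal/mol, which covers eight cases of ten; a single barrier is another matter: its median move, 9.3 kcal/mol, is at least twice the gap's, 0.6 kcal/mol; the 1.8 kcal/mol comes from the spread of the gaps' moves and says nothing of the error of either level.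

This pair's own move of the gap, 1.9 kcal/mol, lies beyond the 1.8 kcal/mol that covers eight cases of ten; and the order that is called at B3LYP/def2-SVP cannot be called at B3LYP-D3(BJ)/def2-SVP.

How often such an estimate holds was counted on some computed cases of the class; for further cases it may hold less often.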